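The open-chain reactant `C[C-:9]=[N+:1]=[CH:3][N:5]=[C:8](N)N` carries a methyl group on C9, the carbon drawn with the negative formal charge. Its neighbour N1 is drawn with the positive charge and is doubly bonded on both sides, to C9 and to C3. C3 bears one hydrogen and is singly bonded to N5. N5 is doubly bonded to C8, and C8 holds two amino groups.

Which atoms have to meet? In the product `C[C:9]1=[N:1][CH:3]=[N:5][C:8]1(N)N` the two chain ends are joined, so C8-C9 forms. In the drawings, C8-N5 drops to a single bond, C3-N5 rises to a double bond, and C3-N1 drops to a single bond. C8 ends up with four single bonds, both amino groups still on it, and the formal charges are gone.

What shape does the saddle point take? The reacting atoms C9, N1, C3, N5 and C8 form a ring of five atoms there. This saddle point and the minima on both sides of it were optimised at B3LYP-D3(BJ)/def2-SVP.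

How high is the climb to that ring, and how much does the number move when the same geometries are handed to another level? A convention comes ahead of the energies: what follows is electronic energy at B3LYP-D3(BJ)/def2-SVP in the gas phase wherever nothing else is named, with each barrier counted from the minimum at the reactant end of the path.

For the barrier the calculation gives one value per level: on the geometries optimised at B3LYP-D3(BJ)/def2-SVP, the saddle point's and those of the minima on both sides, the barrier in electronic energy above the minimum at the reactant end of the path in the gas phase comes to 17.7 kcal/mol at B3LYP-D3(BJ)/def2-SVP, 19.2 kcal/mol at B3LYP/def2-SVP and 18.1 kcal/mol at M06-2X/def2-TZVP.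

What does closing the ring yield at the geometry's own level? The calculation gives a -23.7 kcal/mol reaction energy in electronic energy between the minima at the two ends of the path at B3LYP-D3(BJ)/def2-SVP in the gas phase. The next level gives a -22.0 kcal/mol reaction energy in electronic energy between the minima at the two ends of the path at B3LYP/def2-SVP//B3LYP-D3(BJ)/def2-SVP in the gas phase. The remaining level gives a -31.0 kcal/mol reaction energy in electronic energy between the minima at the two ends of the path at M06-2X/def2-TZVP//B3LYP-D3(BJ)/def2-SVP in the gas phase.

How do the barriers stand against that of the geometry's own level? According to the calculation, in electronic energy in the gas phase, the change from B3LYP-D3(BJ)/def2-SVP to B3LYP/def2-SVP//B3LYP-D3(BJ)/def2-SVP raises the barrier, counted from the minimum at the reactant end of the path, by 1.5 kcal/mol. For the other level the calculation finds that, in electronic energy in the gas phase, the change from B3LYP-D3(BJ)/def2-SVP to M06-2X/def2-TZVP//B3LYP-D3(BJ)/def2-SVP moves the barrier, counted from the minimum at the reactant end of the path, by 0.4 kcal/mol, which counts as about the same.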